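`CC(=O)/[CH:1]=[N+:2](/C)[O-:5].CO/[CH:3]=[CH:9]/C`

The acetyl group sits on C1, which is double-bonded to N2; N2 carries a methyl group and the formally negative oxygen O5. On the other partner, a methoxy group sits on C3 and a methyl group on C9, the two ends of the carbon-carbon double bond. The reaction as drawn is `CC(=O)/[CH:1]=[N+:2](/C)[O-:5].CO/[CH:3]=[CH:9]/C>>CO[C@@H:3]1[O:5][N:2](C)[C@H:1](C(C)=O)[C@H:9]1C`. The step drawn here, read from left to right, is a 1,3-dipolar cycloaddition of a nitrone to an alkene. Two new bonds, C1-C9 and O5-C3, close the ring. C1-N2 drops to a single bond, and C9-C3 drops to a single bond. The product holds a five-membered ring of C1, C9, C3, O5 and N2.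

The forecaster reasoned that the acetyl group on C1 would pull electron density out of the nitrone and that the methoxy group on C3 would push density into the alkene. Such a pair should be well matched, and the barrier should lie clearly below that of an unactivated alkene. It reasoned that two new single bonds would replace a carbon-carbon double bond and a carbon-nitrogen double bond, and that the lost conjugation of the acetyl group would offset part of the gain. The step should therefore run downhill.

How high does the saddle point stand? Here the level is ωB97M-V/def2-TZVP//B3LYP-D3(BJ)/def2-SVP in the gas phase, energies are told in electronic energy and a barrier is measured from the separated molecules, save where something else is named. The calculation gives a barrier of 12.6 kcal/mol at ωB97M-V/def2-TZVP//B3LYP-D3(BJ)/def2-SVP in the gas phase, in electronic energy, above the separated molecules. Concerning the height of the saddle point, the blind forecast of 10.5 kcal/mol for the barrier in electronic energy above the separated molecules at ωB97M-V/def2-TZVP//B3LYP-D3(BJ)/def2-SVP in the gas phase proved 2.1 kcal/mol too low.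

What else can the count start from? The two partners also form a complex, a minimum at the reactant end of the path. The climb from that minimum comes out as a barrier of 17.6 kcal/mol at ωB97M-V/def2-TZVP//B3LYP-D3(BJ)/def2-SVP in the gas phase, in electronic energy, above the complex of the two partners. The geometry's own level offers the same comparison of the two zeros. Counted from the complex of the two partners the barrier in electronic energy at B3LYP-D3(BJ)/def2-SVP in the gas phase is 7.2 kcal/mol higher than counted from the separated molecules. One caution: in a basis of this size each partner borrows the other's basis functions once the two are close, which lowers the complex and the transition state by a few kcal/mol against the separated molecules (basis-set superposition).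

The structures can stay as they are while the energy is evaluated anew. The barrier in electronic energy above the separated molecules in the gas phase, always with the saddle point and the minima on both sides as optimised at B3LYP-D3(BJ)/def2-SVP, comes to 7.9 kcal/mol at B3LYP-D3(BJ)/def2-SVP, 11.3 kcal/mol at M06-2X/6-311+G(d,p), 11.6 kcal/mol at PBE0-D3(BJ)/def2-TZVP, 12.3 kcal/mol at ωB97X-D/6-311+G(d,p) and 12.6 kcal/mol at ωB97M-V/def2-TZVP. Measured against the geometry's own level, from B3LYP-D3(BJ)/def2-SVP to M06-2X/6-311+G(d,p)//B3LYP-D3(BJ)/def2-SVP the barrier, counted from the separated molecules, rises by 3.4 kcal/mol; both barriers are in electronic energy in the gas phase. Likewise, from B3LYP-D3(BJ)/def2-SVP to ωB97X-D/6-311+G(d,p)//B3LYP-D3(BJ)/def2-SVP the barrier, counted from the separated molecules, rises by 4.4 kcal/mol; both barriers are in electronic energy in the gas phase.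

The continuum media come last. With one continuum model, the barrier, counted from the separated molecules, rises by 1.5 kcal/mol on the way from the gas phase into a conductor-like polarizable continuum model of toluene, at B3LYP-D3(BJ)/def2-SVP, in electronic energy, and the barrier, counted from the separated molecules, rises by 2.7 kcal/mol on the way from the gas phase into a conductor-like polarizable continuum model of acetonitrile, at B3LYP-D3(BJ)/def2-SVP, in electronic energy. With the other, the barrier, counted from the separated molecules, rises by 2.3 kcal/mol on the way from the gas phase into the SMD (solvation model based on density) continuum model of toluene, at B3LYP-D3(BJ)/def2-SVP, in electronic energy, and the barrier, counted from the separated molecules, rises by 3.0 kcal/mol on the way from the gas phase into the SMD (solvation model based on density) continuum model of acetonitrile, at B3LYP-D3(BJ)/def2-SVP, in electronic energy.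

The step has a -38.6 kcal/mol reaction energy at ωB97M-V/def2-TZVP//B3LYP-D3(BJ)/def2-SVP in the gas phase, in electronic energy, between the separate, relaxed molecules of the two sides. The blind forecast of -29.0 kcal/mol for the reaction energy in electronic energy between the separate, relaxed molecules of the two sides at ωB97M-V/def2-TZVP//B3LYP-D3(BJ)/def2-SVP in the gas phase proved 9.6 kcal/mol too high. The path has a -32.5 kcal/mol reaction energy at ωB97M-V/def2-TZVP//B3LYP-D3(BJ)/def2-SVP in the gas phase, in electronic energy, between the minima at the two ends of the path. The same path has a -23.9 kcal/mol reaction energy at B3LYP-D3(BJ)/def2-SVP in the gas phase, in electronic energy, between the minima at the two ends of the path.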